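Start with what you can read off the drawings. In `Clc1cccc(/[CH:7]=[S+:4]/[O-:2])c1` the carbon C7 carries one hydrogen and a chlorinated aryl ring, and a double bond joins it to S4, which bears the formal positive charge. Next to S4 sits O2 with the formal negative charge. In `FC(F)(F)[C:8]#[CH:9]` the triple bond runs between C8, which carries the trifluoromethyl group, and C9, which carries a hydrogen.

What can happen when these two meet? The chain C7, S4, O2 has two ends and the alkyne has two carbons, so there are two ways to join them. On one path C7-C8 forms and O2-C9 forms, which gives the five-membered ring of `FC(F)(F)[C:8]1=[CH:9][O:2][S:4][C@@H:7]1c1cccc(Cl)c1`. On the other path C7-C9 forms and O2-C8 forms, which gives the five-membered ring of `FC(F)(F)[C:8]1=[CH:9][C@H:7](c2cccc(Cl)c2)[S:4][O:2]1`. We call the path that joins C8 to C7 the substituted carbon at carbon path, and the path that joins C8 to O2 the substituted carbon at oxygen path.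

What would you say from the drawings alone? The forecaster reasoned that the trifluoromethyl group should pull density out of the triple bond. The forecaster expected the largest lobe of the accepting orbital to sit on C9. The forecaster thought that O2 would be the more donating end of the chain, and that C7 would be the end that nucleophiles attack. The forecaster argued that O2 should therefore reach for C9, which would leave C7 on C8. The forecaster expected the aryl group and the trifluoromethyl group to become neighbours in that product, and it judged that the orbital matching would weigh more. The forecaster expected that the substituted carbon at carbon transition state would lie lower, with a moderate but clear margin.

Now for the energies: energies are given in electronic energy at ωB97M-V/def2-TZVP//B3LYP-D3(BJ)/def2-SVP in the gas phase, unless something else is named, and a barrier is counted from the separated molecules. On the order of the two barriers, the blind forecast that the substituted carbon at carbon path would have the lower barrier holds: the barrier in electronic energy above the separated molecules at ωB97M-V/def2-TZVP//B3LYP-D3(BJ)/def2-SVP in the gas phase on the substituted carbon at carbon path, 14.6 kcal/mol, is lower than that on the substituted carbon at oxygen path, 17.1 kcal/mol. The blind forecast of 2.5 kcal/mol for the gap by which the substituted carbon at carbon path would lie below the other, both barriers taken in electronic energy above the separated molecules at ωB97M-V/def2-TZVP//B3LYP-D3(BJ)/def2-SVP in the gas phase, came out exactly right, which counts as a hit. In the calculation, the substituted carbon at carbon path is favoured over the substituted carbon at oxygen path, of the paths computed, and the barrier in electronic energy above the separated molecules at ωB97M-V/def2-TZVP//B3LYP-D3(BJ)/def2-SVP in the gas phase of the substituted carbon at carbon path lies 2.5 kcal/mol below that of the substituted carbon at oxygen path.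

Now open up the two transition states. In each, the reacting atoms form a ring of five atoms, made of C7, S4, O2 and the two alkyne carbons. For what comes next, the charges are IAO charges and the bond orders are of Wiberg's kind, in the IAO basis, at B3LYP-D3(BJ)/def2-SVP. How far along are they? The transition state is early in both paths. And how do the two new bonds stand against each other? At the transition state of the substituted carbon at carbon path, O2-C9 and C7-C8 are about equally far along. Set side by side, the two paths are about the same in the mean share of their change in bond order that the two forming bonds have made, the charge on C7, the charge on O2 and the synchronicity, all at the transition state.

Where do the two part, then? Look at the alkyne carbons, and keep in mind which one meets C7: C8 on one path, C9 on the other. At the first saddle point you find C8 with a charge of -0.17 e at the transition state of the substituted carbon at carbon path beside C9 with a charge of -0.06 e. At its rival you find C9 with a charge of -0.21 e at the transition state of the substituted carbon at oxygen path beside C8 with a charge of -0.02 e.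

What about the two products? In the calculation, the reaction energy in electronic energy between the separate, relaxed molecules of the two sides at ωB97M-V/def2-TZVP//B3LYP-D3(BJ)/def2-SVP in the gas phase on the substituted carbon at oxygen path, -56.4 kcal/mol, is higher than that on the substituted carbon at carbon path, -59.7 kcal/mol.

And at the level used for the geometries? The barrier in electronic energy above the separated molecules at B3LYP-D3(BJ)/def2-SVP in the gas phase on the substituted carbon at oxygen path, 8.3 kcal/mol, is higher than that on the substituted carbon at carbon path, 4.5 kcal/mol.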